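Student: When formaldehyde picks up two hydrogens from this nitrogen compound in a single step, where is the top of the climb, and how do the bonds move on the way there?

Tutor: Let us begin with what is drawn: `[O:3]=[CH2:9].NN(O)[NH:7][CH3:8]>>[CH3:9][OH:3].NN(O)[N:7]=[CH2:8]`. On the left stands formaldehyde, `[CH2:9]=[O:3]`, in which C9 carries a double bond to O3. Its partner is `[CH3:8][NH:7]N(N)O`. There N7 holds H7 and the methyl carbon C8, and C8 holds H8. The third neighbour of N7 is a further nitrogen, which bears a hydroxy group and an amino group. On the right of the arrow stand methanol and a compound with a double bond between C8 and N7.

Now read across the arrow. H7 moves from N7 to C9, and H8 moves from C8 to O3. Two bonds form, C9-H7 and O3-H8. Two bonds break, H7-N7 and H8-C8. Meanwhile C8-N7 rises to a double bond and C9-O3 drops to a single bond. At the transition state the reacting atoms form a ring of six atoms: C9, O3, H8, C8, N7 and H7.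

What would one foresee from the structures alone? The forecaster reasoned that the lone pair on N7 would push electron density into C8. It expected H8 to leave C8 with hydride character, helped by the incipient pi bond between C8 and N7. The forecaster thought that this hydride-like H8 would go to oxygen while the protic H7 would go to carbon. That pairing should be poorly matched in polarity, and the step should gain no clean push-pull from it. The forecaster judged formaldehyde a very reactive acceptor, and it reasoned that this would keep the barrier from being extreme.

On the sequence, the forecaster expected the loosening of H8-C8 to run ahead on the path, with H8 settling onto O3 only then and H7 moving toward C9 behind it. That lead of hydride motion over proton motion should give the path two stages. The forecaster assumed that the overall reaction would be close to thermoneutral. It concluded that the transition state should be central.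

Now let us walk the path as the calculation has it. Two conventions come with it. Unless something else is named, an energy here is an electronic energy at B3LYP-D3(BJ)/def2-SVP in the gas phase, and a barrier is counted from the complex of the two partners. Bond orders are Wiberg bond orders in the IAO basis. Keep your eye on the four bonds at H8 and H7, starting on the way up. 23% into the stretch of the path in which the bonds change, the electronic energy at B3LYP-D3(BJ)/def2-SVP in the gas phase stands at 21.0 kcal/mol above the complex of the two partners; C9-H7 is 1.72 Å long (bond order 0.08), O3-H8 is 1.56 Å long (0.11), H7-N7 is 1.03 Å long (0.83), H8-C8 is 1.10 Å long (0.83).

Next comes the top of the climb. Where does the transition state lie? The transition state lies at 54% of the stretch of the path in which the bonds change. The blind forecast that the transition state would be central holds: judged by how far the bond changes have come, the transition state is central. How high is that point? The calculation finds a barrier in electronic energy above the complex of the two partners at B3LYP-D3(BJ)/def2-SVP in the gas phase that comes to 43.6 kcal/mol. Beside it stands a barrier in electronic energy above the complex of the two partners at ωB97M-V/def2-TZVP//B3LYP-D3(BJ)/def2-SVP in the gas phase that comes to 51.9 kcal/mol. On the height, the blind forecast of 34.0 kcal/mol for the barrier in electronic energy above the complex of the two partners at B3LYP-D3(BJ)/def2-SVP in the gas phase was 9.6 kcal/mol too low.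

What about the four bonds: do they change together or one after the other? Take the two bonds that the hydrogens leave. H8-C8 is half changed at 52% of the stretch of the path in which the bonds change, and H7-N7 is half changed at 55% of that stretch. Along the path H8-C8 and H7-N7 change together. As for the new bond on O3, O3-H8 is half changed at 50% of the stretch of the path in which the bonds change. Regarding the sequence at H8, the blind forecast that H8-C8 would change before O3-H8 along the path stays open: the calculation does not settle it. The forecast that the path would run in two stages does not hold: along the path the bonds change in one stage.

Past the top, turn back to the same four bonds. 96% into the stretch of the path in which the bonds change, the electronic energy at B3LYP-D3(BJ)/def2-SVP in the gas phase stands at 19.8 kcal/mol above the complex of the two partners; C9-H7 is 1.10 Å long (bond order 0.86), O3-H8 is 0.98 Å long (0.80), H7-N7 is 1.72 Å long (0.08), H8-C8 is 1.72 Å long (0.08). The point at 96% of that stretch is not the path's end: its energy stands 31.1 kcal/mol above the minimum at the product end of the path. Overall there is a reaction energy of -11.3 kcal/mol in electronic energy between the minima at the two ends of the path at B3LYP-D3(BJ)/def2-SVP in the gas phase.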